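On seeing `CC[C:9](=O)[NH:2][CH:1](N)[O:7]C`, the forecaster thought of a shift within a small ring. As drawn, the methoxy oxygen O7 sits on C1, which also carries a free amino group and the amide nitrogen N2, and N2 is joined to the carbonyl carbon C9. The products are `[H]/[N:2]=[CH:1]\N` and `CC[C:9](=O)[O:7]C`. To get there, C9-O7 forms, N2-C9 breaks and C1-O7 breaks. The reacting atoms C1, N2, C9 and O7 make a ring of four at the transition state.

How high would the barrier be? The forecaster reasoned that a shift in so small a ring should be costly, since orbital overlap would be poor. It reasoned that no solvent would be there to steady separated charge. Two features were expected to ease the climb. The forecaster argued that the lone pairs of the two nitrogen atoms on C1 would spread onto that carbon as the oxygen left. It thought that the departing oxygen should attack the carbonyl carbon readily, and that N2 would become a tolerable leaving group once it began to bind C1 doubly.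

What would the saddle point look like? The forecaster expected the bond from C1 to the oxygen to be the more stretched of the two breaking bonds, because the amino group should support that cleavage. It expected the bond from N2 to the carbonyl carbon to be less advanced. The forecaster judged that both breaking bonds would be clearly stretched while the fragments would still cling to each other, and it guessed a central transition state.

Now the geometry. The breaking bond at the carbonyl carbon starts with N2-C9 measuring 1.38 Å at the reactant end of the path, and the optimised saddle point has N2-C9 measuring 1.58 Å at the transition state. On this distance, the forecast of 1.75 Å for N2-C9 came out 0.17 Å too long.

The other breaking bond begins with C1-O7 measuring 1.42 Å at the reactant end of the path, and the calculation finds C1-O7 measuring 2.17 Å at the transition state. The forecast of 1.95 Å for C1-O7 came out 0.22 Å too short.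

The new bond to oxygen shows C9-O7 measuring 1.79 Å, and the mode across the saddle point has a single imaginary frequency of 363i cm-1.

How far have the bonds come? For what follows, charges are IAO charges and bond orders are Wiberg bond orders in the IAO basis, at B3LYP-D3(BJ)/def2-SVP. In these terms C1-O7 stands at 78% of its change in bond order at the transition state, while C9-O7 stands at 43% of its change in bond order. For the third bond, N2-C9 stands at 37% of its change in bond order. Over all of them, the three forming and breaking bonds have made 53% of their change in bond order on average. As to where the saddle point lies, the blind forecast that the transition state would be central holds: the saddle point is central.

What remains is the height. A word on conventions: energies are given in electronic energy at M06-2X/def2-TZVP//B3LYP-D3(BJ)/def2-SVP in the gas phase, unless something else is named, and a barrier is counted from the minimum at the reactant end of the path. Two other functionals come before the reference one: keeping the structures of the saddle point and of the minima on both sides as B3LYP-D3(BJ)/def2-SVP gave them, the barrier in electronic energy above the minimum at the reactant end of the path in the gas phase is 39.8 kcal/mol at B3LYP-D3(BJ)/def2-SVP, 43.4 kcal/mol at ωB97M-V/def2-TZVP and 46.2 kcal/mol at M06-2X/def2-TZVP. For that last value, the blind forecast of 36.0 kcal/mol for the barrier in electronic energy above the minimum at the reactant end of the path at M06-2X/def2-TZVP//B3LYP-D3(BJ)/def2-SVP in the gas phase came out 10.2 kcal/mol too low.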